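`C[C:4](=O)[C@@H:5](N)[CH2:8]C`

In step 1 C4-H8 forms and C8-H8 and C5-C4 break. The reactant of this opening step is `CC[C@H](N)C(C)=O`, an open-chain amino ketone, drawn with labels as `C[C:4](=[O:1])[C@@H:5](N)[CH2:8]C`. Its skeleton can be read directly. C4 is the carbonyl carbon, doubly bonded to O1 and bearing a methyl group. C5 is the neighbouring stereocentre and bears the amino group. C8 is the methylene carbon beyond C5, and H8 is one of its hydrogens. The reacting atoms are C4, C5, C8 and H8, and at the saddle point they form a ring of four atoms.

What does that leave behind? The product side holds two molecules, `C/[CH:8]=[CH:5]\N` and `CC=O`. In `C[CH:4]=[O:1]` the acetyl unit has become an aldehyde, with the former H8 bonded to C4 and the double bond to O1 kept. In `C/[CH:8]=[CH:5]\N` the remaining carbon chain is an enamine: the C5-C8 bond rises to a double bond, the amino group stands on C5 and a methyl group on C8. The stereocentre at C5 is gone, and a defined double-bond geometry is drawn in its place.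

How does the one picture at the saddle point look? A word on terms is needed here: by bond order is meant the Wiberg bond order in the IAO basis, by charge the IAO charge, at B3LYP-D3(BJ)/def2-SVP on the data set's geometries. The optimised geometry has C4-H8 at 1.23 Å and C8-H8 at 1.63 Å and C5-C4 at 1.72 Å at the saddle point of step 1. For the bond to hydrogen on the carbonyl carbon the analysis gives a C4-H8 bond order of 0.62, and beside it stands a C8-H8 bond order of 0.24. The carbon skeleton shows a C5-C4 bond order of 0.67 and a C5-C8 bond order of 1.10.

Labels run through the whole chain; which of several like atoms carries a label into the next step is our convention and no finding.

In step 2 C4-C8 and O1-C5 form. The two fragments are now the reactants, aldehyde `C[CH:4]=[O:1]` and enamine `C/[CH:8]=[CH:5]\N`. The two double bonds are set against each other, carbon C4 to carbon C8 and oxygen O1 to carbon C5, and again the reacting atoms form a ring of four atoms at the saddle point. The product is one molecule, `C[C@H]1[C@H](C)O[C@H]1N`, with labels `C[C@@H:4]1[O:1][C@@H:5](N)[C@H:8]1C`. It is an oxetane, a four-membered ring of one oxygen and three carbons. Read round the ring, O1 is bonded to C4 and C5, and C8 lies opposite the oxygen. C4 bears a methyl group and the former H8, C5 bears the amino group, and C8 bears a methyl group. In this product the C4-O1 bond drops to a single bond and the C5-C8 bond drops to a single bond. Three ring carbons are drawn as stereocentres.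

Which of the two new ring bonds stands where at this saddle point? The geometry has C4-C8 at 1.70 Å and O1-C5 at 2.37 Å at the saddle point of step 2. The bond orders of the two closing contacts are a C4-C8 bond order of 0.72 and an O1-C5 bond order of 0.21. For the two former double bonds the analysis returns a C5-C8 bond order of 1.11 and a C4-O1 bond order of 1.24. What the four reacting atoms carry in charge is a further question; the values are -0.71 e on O1 and 0.15 e on C5, with 0.21 e on C4 and -0.19 e on C8.

From the first structure to the last, by the labels: C4-H8, C4-C8 and O1-C5 are there at the end and were not at the start; C8-H8 and C5-C4 were there at the start and are not at the end.

What shape does the energy profile of this chain of steps have as a whole?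

At B3LYP-D3/TZVP in the gas phase, all energies are electronic energies, without zero-point or thermal corrections; a barrier counts from the side before its step, each molecule optimised on its own. Energies: the RGD1 data set's own, at B3LYP-D3/TZVP; bond orders and charges: ours, at B3LYP-D3(BJ)/def2-SVP on its geometries; the set tied each saddle point to its reaction by a trained classifier and reports no path followed from any of them at a DFT level. Each step is an entry of its own in the data set; we have joined them: one entry's product side is the next entry's reactant side, and its energies in the two entries agree within 0.05 kcal/mol. Whether a molecule would take this road, the numbers do not say. Step by step, in kcal/mol from the starting molecule, a minus sign for below: barrier 71.6, saddle point 71.6, products 22.5; barrier 34.1, saddle point 56.6, product 17.6.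

On the position of the oxetane: this chain ends 17.6 kcal/mol above the starting molecule. For the ring closure the bookkeeping is as follows: the products of step 1 lie 22.5 kcal/mol above the starting molecule; step 2's barrier is 34.1 kcal/mol; so its saddle point lies 56.6 kcal/mol above the starting molecule. Of the two steps, step 1 has the largest barrier, 71.6 kcal/mol, which is also the largest rise to any later saddle point: judged by electronic energy, it is the slowest step of this chain. As to the top of the profile, the saddle point of step 1, 71.6 kcal/mol above the starting molecule, is the highest point of this chain.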